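Notes to self, reading this one off the drawing: `C1C[C@@H](N2CCN(c3ccccc3)CC2)[C@H](CN1C[CH:4]=[CH2:1])O.C1C([C:8]#[N+:6][O-:7])CCCC1>>C1CN(c2ccccc2)CCN1[C@H]1[C@@H](O)CN(C[C@@H:4]2[CH2:1][C:8](=[N:6][O:7]2)C2CCCCC2)CC1`

C1 is the terminal methylene end of the alkene in the substrate and carries only hydrogens. Its neighbour C4 carries one hydrogen and a methylene group, and that methylene group joins it to the ring nitrogen. The hydroxyl group and the piperazine sit on the far side of that ring. In the cyclohexyl nitrile oxide, C8 bears the cyclohexyl group and is triply bonded to N6. N6 carries the formal plus charge, and O7, bonded to it, carries the formal minus. In kind, the step is a cycloaddition of a nitrile oxide to a terminal alkene.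

Comparing the two sides of the drawing, C1-C8 and C4-O7 form, and a ring closes through C1, C4, O7, N6 and C8. C1-C4 turns into a single bond, and C8-N6 drops from a triple to a double bond.

What can be guessed from this much? The forecaster saw the drawings, the changing bonds, the method and what was asked, but no number. The forecaster judged the alkene to be unactivated, because the amine would be separated from the double bond by a methylene group. The forecaster reasoned that the dipole would be high in energy and the reaction strongly exothermic, and it expected both to bear on the barrier. One would expect a shorter contact at the unhindered terminal C1. The forecaster thought the oxygen end at the more substituted C4 would form a longer contact. Both geometries and energies were computed with a neural network potential named OrbMol v2. The potential was trained to match ωB97M-V with def2-TZVPD. Energies and geometries both carry a correction from a small network trained on similar steps at the potential's target DFT level.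

Now the saddle point. In the calculation it shows 2.18 Å for C1-C8 and 2.29 Å for C4-O7 at the saddle. The guess of 2.22 Å for C1-C8 ended up 0.04 Å too long. On the carbon-oxygen contact, the forecast of 2.40 Å for C4-O7 was 0.11 Å too long. For comparison, the product has C1-C8 of length 1.51 Å at the product end of the path and C4-O7 measuring 1.45 Å in the path's last minimum.

How far has each bond changed? GFN2-xTB gave the Wiberg bond orders and the charges. The two forming bonds show a bond order of 0.26 for C1-C8 at the saddle and a bond order of 0.18 for C4-O7. In the bonds of the partners I note a bond order of 1.70 for C1-C4, a bond order of 2.11 for C8-N6 and a bond order of 1.36 for N6-O7.

Which way does charge move between the partners? The substrate has given up electron density at the saddle point, and the cyclohexyl nitrile oxide has taken up electron density at the saddle point.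

Next, how high is the step? For the energies, counting starts at the complex of both partners, in gas-phase electronic energy. The step has a barrier of 19.4 kcal/mol. The blind guess of 15.0 kcal/mol for the barrier ended up 4.4 kcal/mol too low. Finally, the product side shows a -41.3 kcal/mol reaction energy from one end of the path to the other. The start is one located arrangement of the partners, in one conformer, which need not be the lowest.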